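The bonds that have to be made and broken can be read from `C[C@H:4]([CH2:5]CCC#N)[N+:3](C)(C)[O-:1]>>C/[CH:4]=[CH:5]\CCC#N.C[N:3](C)[OH:1]`: H5-O1 forms, H5-C5 breaks and C4-N3 breaks. As drawn, from left to right, this step is a Cope elimination. The reactant `C[C@H:4]([CH2:5]CCC#N)[N+:3](C)(C)[O-:1]` is an amine oxide, neutral as a whole, with a formal positive charge on N3 and a formal negative charge on O1. C4, a stereocentre as drawn, is the carbon that holds N3. Its neighbour C5 is a methylene carbon, and H5 is one of its two hydrogens. The two bonds that break thus stand on neighbouring carbons, and O1, the atom that takes H5, is bonded to N3. The product side holds two molecules. The first, `C/[CH:4]=[CH:5]\CCC#N`, is an alkene that also bears a cyano group: C5-C4 rises to a double bond, and each of C4 and C5 carries one hydrogen. The methyl group on C4 and the cyanoethyl chain on C5 stand cis across that double bond, and C4 is no longer a stereocentre. The second, `C[N:3](C)[OH:1]`, is dimethylhydroxylamine, in which the former H5 is bonded to O1 and neither N3 nor O1 carries a formal charge. Energies, geometries and harmonic frequencies alike come from B3LYP-D3(BJ)/def2-SVP, gas phase; the class is one in which one molecule becomes two; a reaction energy here is the product side's energy less the reactant side's, taken between the separate, relaxed molecules of the two sides; free energies are for ideal gases at 298.15 K, each species at 1 atm; the entropy term of a correction is minus that temperature times the change of entropy, so a loss of entropy gives it a plus sign. This step's reaction energy: 5.3 kcal/mol in electronic energy, -11.4 kcal/mol in free energy; the correction is -16.7 kcal/mol. By itself the entropy term is -13.8 kcal/mol: each of the two products has translation and rotation of its own, where the one reactant had a single share; zero-point energy and thermal enthalpy make up the other -2.9 kcal/mol of the correction. Over 8,900 computed steps of every class in which one molecule becomes two (up to 27 non-hydrogen atoms), the median of the corrections is -15.2 kcal/mol and four in five fall between -17.1 kcal/mol and -13.4 kcal/mol; where no class is known, the rule by the count of molecules serves: take 15.2 kcal/mol off the electronic reaction energy and keep a margin of 1.9 kcal/mol. That margin comes from the steps counted, most of which lose a small molecule, and does not hold for every class: many steps that split a molecule take off about 18 kcal/mol. For the 86 steps counted in this class alone the correction has a median of -17.2 kcal/mol and spans -18.5 kcal/mol to -16.3 kcal/mol in four cases of five; the step told here stands inside that range. With the class known, take 17.2 kcal/mol off a further step's electronic reaction energy to get the one in free energy, with a margin of 1.3 kcal/mol, that range's farthest reach from its median, which covers at least four in five of the counted steps; the margins told here describe the correction's spread, not the reaction energy's accuracy. Here the rule by the count of molecules yields -9.9 kcal/mol and the calculation -11.4 kcal/mol: a gap of 1.5 kcal/mol, inside that rule's margin of 1.9 kcal/mol. By the class's rule the estimate is 5.3 kcal/mol less 17.2 kcal/mol, or -11.9 kcal/mol: a gap of 0.5 kcal/mol to the computed -11.4 kcal/mol, inside that rule's margin of 1.3 kcal/mol; on this step the class's rule is the closer of the two.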